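`C/[N+:2]([CH2-:4])=[CH:5]\[C:6](C)=O.C1CC1[C:1]#[CH:7]`

Look at what sits on the reacting atoms. C5 carries an acetyl group through C6, and N2 carries a methyl group and the formal positive charge. C4 is a methylene end with the formal negative charge. On the other molecule, C1 carries a cyclopropyl group and C7 carries a hydrogen.

Here is the step: `C/[N+:2]([CH2-:4])=[CH:5]\[C:6](C)=O.C1CC1[C:1]#[CH:7]>>C[N:2]1[CH2:4][C:1](C2CC2)=[CH:7][C@@H:5]1[C:6](C)=O`

The step drawn here, read from left to right, is a 1,3-dipolar cycloaddition of an azomethine ylide to an alkyne.

C4-C1 forms and C5-C7 forms. The triple bond C7-C1 ends as a double bond, and the double bond N2-C5 ends as a single bond. You can read the result off the product: a five-membered ring with one nitrogen and one double bond.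

What would you expect from these structures alone? The forecaster reasoned that the acetyl group would make this a stabilized and somewhat sluggish ylide. It thought the cyclopropyl group would neither activate nor strongly hinder the triple bond. It also argued that alkynes would be poorer partners than comparable alkenes. And the energy released? The forecaster reasoned that two strong new bonds would replace one bond of the alkyne and the delocalization energy of the charge-separated ylide. It expected the lost stabilization from the acetyl group to trim the energy released slightly.

Now to the numbers. From here on, what follows is electronic energy at ωB97M-V/def2-TZVP on geometries from B3LYP-D3(BJ)/def2-SVP in the gas phase, with each barrier counted from the separated molecules, wherever nothing else is named.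

How high is the climb? The calculation finds a 6.0 kcal/mol barrier at ωB97M-V/def2-TZVP//B3LYP-D3(BJ)/def2-SVP in the gas phase, in electronic energy, above the separated molecules. The blind forecast of 14.0 kcal/mol for the barrier in electronic energy above the separated molecules at ωB97M-V/def2-TZVP//B3LYP-D3(BJ)/def2-SVP in the gas phase turned out 8.0 kcal/mol too high.

Is that the only number you can call the barrier? Take the kinds of energy one at a time. With zero-point energy you reach a 6.9 kcal/mol barrier at ωB97M-V/def2-TZVP//B3LYP-D3(BJ)/def2-SVP in the gas phase, in electronic energy with zero-point energy, above the separated molecules. Enthalpy gives a 6.7 kcal/mol barrier at ωB97M-V/def2-TZVP//B3LYP-D3(BJ)/def2-SVP in the gas phase, in enthalpy, above the separated molecules. The harmonic free energy brings an 18.5 kcal/mol barrier at ωB97M-V/def2-TZVP//B3LYP-D3(BJ)/def2-SVP in the gas phase, in free energy (harmonic, 1 atm), above the separated molecules.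

What about the soft vibrations? The treatment of low modes after Grimme gives each vibration an entropy between that of a harmonic oscillator and that of a free rotor, closer to the rotor the softer the vibration, while zero-point energy and enthalpy stay harmonic. This treatment gives a 19.6 kcal/mol barrier at ωB97M-V/def2-TZVP//B3LYP-D3(BJ)/def2-SVP in the gas phase, in free energy (low modes after Grimme, 1 atm), above the separated molecules.

Now change the standard state. The harmonic treatment then gives a 16.6 kcal/mol barrier at ωB97M-V/def2-TZVP//B3LYP-D3(BJ)/def2-SVP in the gas phase, in free energy (harmonic, 1 M), above the separated molecules. The low-mode treatment gives a 17.8 kcal/mol barrier at ωB97M-V/def2-TZVP//B3LYP-D3(BJ)/def2-SVP in the gas phase, in free energy (low modes after Grimme, 1 M), above the separated molecules.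

Where does the step lead? The path ends with a -67.5 kcal/mol reaction energy at ωB97M-V/def2-TZVP//B3LYP-D3(BJ)/def2-SVP in the gas phase, in electronic energy, between the minima at the two ends of the path. Next comes a -61.4 kcal/mol reaction energy at B3LYP-D3(BJ)/def2-SVP in the gas phase, in electronic energy, between the minima at the two ends of the path. The balance of the two sides is a -74.8 kcal/mol reaction energy at ωB97M-V/def2-TZVP//B3LYP-D3(BJ)/def2-SVP in the gas phase, in electronic energy, between the separate, relaxed molecules of the two sides. The blind forecast of -60.0 kcal/mol for the reaction energy in electronic energy between the separate, relaxed molecules of the two sides at ωB97M-V/def2-TZVP//B3LYP-D3(BJ)/def2-SVP in the gas phase turned out 14.8 kcal/mol too high.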